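`N[C@H:7]1[NH:6]N[C@H:11]1[O:3]O>>N[C@H:7]([O:3]O)[CH:11]1N[NH:6]1` is the first reaction, `C[C@]1(CO)[NH:5][CH2:2]1>>C[C@]1(CO)[NH2+:5][CH-:2]1` is the second reaction. When the barrier of each is carried from electronic energy through to free energy, how far apart do the ring contraction with its hydroperoxy shift and the carbon-to-nitrogen hydrogen shift in the aziridine end up, and which of the two has the higher barrier?

Start with the first reaction. Its reactant, `N[C@H:7]1[NH:6]N[C@H:11]1[O:3]O`, is a ring of four members: two carbons, C7 and C11, and two nitrogens, N6 and an unlabelled neighbour. Going round, C7 is bonded to N6, N6 to the unlabelled nitrogen, that nitrogen to C11, and C11 back to C7. Each ring nitrogen carries one hydrogen. C7 carries an amino group and one hydrogen. C11 carries one hydrogen and a hydroperoxy group, attached through O3, and the outer oxygen of that group holds a hydrogen. Counted off the drawing, the bonds to hydrogen are two in the amino group, one on each ring carbon, one on each ring nitrogen and one on the outer oxygen, seven altogether.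

Four bonds change, all of them between heavy atoms. C7-N6 breaks and C11-N6 forms: N6 leaves one carbon and takes hold of the other. C11-O3 breaks and C7-O3 forms: the hydroperoxy group goes the opposite way. The two carbons stay bonded to each other throughout, and N6 keeps its bond to the unlabelled nitrogen. At the saddle point the reacting atoms C7, N6, C11 and O3 form a ring of four atoms. The product, `N[C@H:7]([O:3]O)[CH:11]1N[NH:6]1`, has a ring of three members, made of C11, N6 and the unlabelled nitrogen. C7 now stands outside the ring as a side-chain carbon with the amino group, the hydroperoxy group and its hydrogen. New at the end is a three-membered ring with two nitrogens; gone is the four-membered ring. Every hydrogen sits on the same atom as at the start, and the drawing shows formal charges on neither side of the arrow.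

The second reaction starts from `C[C@]1(CO)[NH:5][CH2:2]1`, an aziridine. Its ring of three members holds N5, C2 and an unlabelled carbon, which carries a methyl group and a hydroxymethyl group in place of any hydrogen. N5 carries one hydrogen, C2 carries two, and one of those two is H2. The bonds to hydrogen are three in the methyl group, two on the methylene carbon of the hydroxymethyl group, one on its oxygen, one on N5 and two on C2, nine altogether. Two bonds change. C2-H2 breaks and N5-H2 forms: the hydrogen crosses from a ring carbon to the neighbouring ring nitrogen. The product, `C[C@]1(CO)[NH2+:5][CH-:2]1`, keeps the same ring and the same side groups. N5 now holds two hydrogens and a formal positive charge, and C2 holds one hydrogen and a formal negative charge. New at the end is a pair of opposite charges on adjacent ring atoms.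

Read off the drawings, the two are alike in having a small saturated ring with nitrogen in it and a hydrogen on oxygen out on a side group. They part in much else. The hydroperoxide has two ring nitrogens, an amino group and an oxygen-oxygen bond; the aziridine has one nitrogen and an alcohol. In one the ring changes size while two atoms trade places on two carbons; in the other the skeleton stays and charges appear.

Set side by side by which atoms take part, in the second reaction a hydrogen is among the atoms whose bonds form or break, in the first reaction none is; both start from one molecule and end as one. All barriers here stand at ωB97M-V/def2-TZVP on geometries from B3LYP-D3(BJ)/def2-SVP in the gas phase; each barrier is counted from the minimum at the reactant end of the path. A frequency calculation at B3LYP-D3(BJ)/def2-SVP gives the zero-point and thermal terms; the temperature is 298.15 K. The barrier of the first reaction, kind by kind, in kcal/mol: 70.5 (electronic energy), 67.5 (with zero-point energy), 67.7 (enthalpy), 67.9 (free energy, harmonic, 1 atm), 67.6 (free energy, low modes after Grimme, 1 M). From electronic energy to free energy, the second reaction's barrier in kcal/mol reads 70.3 (electronic energy), 66.4 (zero-point energy added), 66.5 (enthalpy), 66.2 (free energy, harmonic, 1 atm), 66.2 (free energy, low modes after Grimme, 1 M). A move of the standard state from 1 atm to 1 M changes neither free-energy barrier: one species goes in and one saddle point comes out in each reaction. Apart from the standard state, the last step moves the first reaction's barrier by -0.3 and the second's by 0.0 kcal/mol: the low modes' treatment after Grimme.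

For the ring contraction with its hydroperoxy shift and the hydrogen shift in the aziridine, the two barriers, within 1.0 kcal/mol of each other in electronic energy, lie 1.4 kcal/mol apart in free energy (low modes after Grimme, 1 M), the first reaction's the higher. Placed beside its own relatives, the first reaction's zero-point step, -3.0 kcal/mol, lies between the first and the last tenth of the 2,894 reactions from one molecule with no hydrogen among the atoms whose bonds form or break, whose changing bonds close a ring of four: median -1.9, first and last tenth -3.3 and -0.8 kcal/mol. Hydrogen shifts from carbon to nitrogen are the family of the aziridine reaction, and the second reaction's zero-point step, -3.9 kcal/mol, lies between the first and the last tenth of the 624 reactions from one molecule, where a hydrogen goes from carbon to nitrogen: median -3.9, first and last tenth -4.9 and -3.1 kcal/mol. Four heavy-atom bonds change in one case and two bonds to hydrogen in the other, and adding zero-point energy moves the second reaction's barrier by -3.9 and the first reaction's by -3.0 kcal/mol: the second reaction's step is the lower by 0.9 kcal/mol. Bonds to hydrogen were counted off the drawings above, and the first reaction has seven modes above 2,500 cm-1 in the reactant and seven at the saddle point; the second has nine and eight; in both the first count equals the number of bonds to hydrogen atoms. With C2-H2 the bond that breaks in the second reaction, of the two zero-point steps the modes above 2,500 cm-1 give +0.1 in the first reaction and -4.4 kcal/mol in the second, 4.5 kcal/mol apart, the lower in the second reaction; all other modes together give -3.1 in the first and +0.5 kcal/mol in the second. Looking past the two molecules at hand, the zero-point step is the lower where a hydrogen is among the atoms whose bonds form or break, as in 79 of 100 pairs of this kind. In the second reaction the bond to hydrogen that is being broken has lost its stiff stretch at the saddle point: that motion has become the way over the barrier; half a quantum of a stretch near 3,000 cm-1, some 4 kcal/mol, is no longer there to be paid.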